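Both paths start from the same two molecules, `COC(=O)[C:8](S(C)(=O)=O)=[N+:4]=[N-:6]` and `FC[C:3]#[CH:7]`. The nitrogen-bearing molecule has C8 carrying a methyl ester group and a methylsulfonyl group, and C8 is joined to the chain N4-N6, with a positive formal charge on N4 and a negative one on N6. The other molecule has a triple bond between C3 and C7; C3 carries the fluoromethyl group and C7 a hydrogen. Each path joins C8 and N6, the two ends of the three-atom chain, to the two carbons of the triple bond in the same step, and each closes a five-membered ring of C8, N4, N6, C3 and C7. On each path C8-N4 drops to a single bond, and the triple bond between C3 and C7 becomes a double bond.

The fork lies in the pairing: which carbon of the triple bond meets C8, and which meets N6. On the substituted carbon at nitrogen path, drawn as `COC(=O)[C:8](S(C)(=O)=O)=[N+:4]=[N-:6].FC[C:3]#[CH:7]>>COC(=O)[C@@:8]1(S(C)(=O)=O)[N:4]=[N:6][C:3](CF)=[CH:7]1`, C8-C7 forms and N6-C3 forms; C3, with its fluoromethyl group, stands beside N6 in the ring of `COC(=O)[C@]1(S(C)(=O)=O)C=C(CF)N=N1`. On the substituted carbon at carbon path, drawn as `COC(=O)[C:8](S(C)(=O)=O)=[N+:4]=[N-:6].FC[C:3]#[CH:7]>>COC(=O)[C@@:8]1(S(C)(=O)=O)[N:4]=[N:6][CH:7]=[C:3]1CF`, C8-C3 forms and N6-C7 forms; C3 and its fluoromethyl group stand beside C8 in the ring of `COC(=O)[C@@]1(S(C)(=O)=O)N=NC=C1CF`. How high is the barrier on each path? Does one path stand apart from the other in energy? And at the transition states, how evenly have the two new bonds come, and where does the charge sit?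

On each path the reacting atoms form a ring of five atoms at the transition state, and the carbonyl group on C8 is s-trans, its oxygen on the side of its bond to C8 away from the double bond C8-N4. Now the heights. What follows is electronic energy at ωB97M-V/def2-TZVP on geometries from B3LYP-D3(BJ)/def2-SVP in the gas phase, with each barrier counted from the separated molecules, wherever nothing else is named. For the two paths, the barrier in electronic energy above the separated molecules at ωB97M-V/def2-TZVP//B3LYP-D3(BJ)/def2-SVP in the gas phase on the substituted carbon at nitrogen path, 19.0 kcal/mol, and that on the substituted carbon at carbon path, 19.1 kcal/mol, are about the same. Set side by side, the barrier in electronic energy above the separated molecules at ωB97M-V/def2-TZVP//B3LYP-D3(BJ)/def2-SVP in the gas phase of the substituted carbon at carbon path and that of the substituted carbon at nitrogen path lie 0.1 kcal/mol apart, which counts as about the same. On the question of the fork, the substituted carbon at nitrogen path and the substituted carbon at carbon path lie too close to name a winner. For the two ring products, the reaction energy in electronic energy between the separate, relaxed molecules of the two sides at ωB97M-V/def2-TZVP//B3LYP-D3(BJ)/def2-SVP in the gas phase on the substituted carbon at nitrogen path, -49.6 kcal/mol, and that on the substituted carbon at carbon path, -50.1 kcal/mol, are about the same.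

The transition states themselves remain to be compared. By bond order is meant the Wiberg bond order in the IAO basis, by charge the IAO charge, at B3LYP-D3(BJ)/def2-SVP. As for the position along the path, the transition state is early in both paths. The two paths are about the same in the mean share of their change in bond order that the two forming bonds have made and the charge on N6, all at the transition state. What differs is how evenly the two forming bonds have come on each path. The synchronicity at the transition state of the substituted carbon at nitrogen path, 0.86, is smaller than that at the transition state of the substituted carbon at carbon path, 0.97. Bond by bond, at the transition state of the substituted carbon at carbon path, N6-C7 and C8-C3 are about equally far along.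

C8 takes a new carbon neighbour on each path. There, the charge on C8 at the transition state of the substituted carbon at nitrogen path, -0.25 e, is more positive than that at the transition state of the substituted carbon at carbon path, -0.28 e. What charge do the two carbons of the former triple bond carry? The calculation has -0.23 e on C7 at the transition state of the substituted carbon at nitrogen path beside -0.06 e on C3. The other path shows -0.20 e on C7 at the transition state of the substituted carbon at carbon path beside -0.05 e on C3.

Repeating the comparison of barriers with the method behind the geometries, the calculation finds that the barrier in electronic energy above the separated molecules at B3LYP-D3(BJ)/def2-SVP in the gas phase on the substituted carbon at nitrogen path, 13.2 kcal/mol, is higher than that on the substituted carbon at carbon path, 10.7 kcal/mol.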